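The bonds to be made and broken stand in `CC(C)(C)[S@:9]([CH2:2][CH:8]=[CH2:1])=[O:7]>>CC(C)(C)[S:9][O:7][CH2:1][CH:8]=[CH2:2]`: C1-O7 forms and C2-S9 breaks. As drawn, from left to right, this step is a [2,3]-sigmatropic rearrangement of an allylic sulfoxide or selenoxide (the Mislow-Evans type). The reactant is a sulfoxide: S9 carries O7, a tert-butyl group and an allyl chain bonded through C2, with C8 in the middle and the terminal methylene C1 at the other end. The configuration at S9 is drawn as defined. The product is a sulfenate ester with O7 between S9 and C1, and S9, now two-coordinate, is no stereocentre as drawn. C8-C2 rises to a double bond, C1-C8 drops to a single bond, and S9-O7 drops to a single bond. C2 is the terminal methylene of the product. Hydrogen is the only substituent on the three chain carbons. All barriers rest on electronic energies from B3LYP-D3(BJ)/def2-SVP; barriers are heights above the reactant at its lowest located minimum; every structure stays as optimised in the gas phase; a solvent model changes the energy alone. For this step a barrier of 14.2 kcal/mol in the gas phase stands beside one of 15.9 kcal/mol in a conductor-like polarizable continuum model of toluene; that makes a shift of +1.7 kcal/mol. Looking at all 157 counted steps of this class, the median shift of the barrier is +1.5 kcal/mol; eight of ten lie between +1.0 kcal/mol and +1.8 kcal/mol; this step, itself counted, lies within that span. Where a further step of this class comes in, the barrier in the conductor-like model of toluene is estimated as the one in the gas phase plus 1.5 kcal/mol, plus or minus 0.5 kcal/mol, the farthest that the span runs from its median; the margin is as wide as the shift scatters in the class and says nothing of a model's accuracy. On the present step 14.2 kcal/mol plus 1.5 kcal/mol comes out at 15.7 kcal/mol, beside 15.9 kcal/mol computed in the conductor-like model of toluene, so that 0.2 kcal/mol lies between the two, inside the margin; with nothing added the gap would be 1.7 kcal/mol. B3LYP-D3(BJ)/def2-SVP puts this step's gas-phase barrier too low: on the same geometries ωB97M-V/def2-TZVP gives 27.1 kcal/mol.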